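Question: in the step `c1cc(NC(c2ccc(cc2)C(N(c2c(O)cc(c[c:1]2)C(=O)OC)C[CH:6]=[CH2:4])=O)=O)c(cc1C(OC)=O)O>>COC(c1ccc(NC(c2ccc(C(N3c4[c:1]([CH2:4][CH:6]C3)cc(cc4O)C(OC)=O)=O)cc2)=O)c(O)c1)=O`, which bonds change, how long are they at the transition state, and how high is the barrier?

C1 is the radical carbon of an aryl ring. One of its ring neighbours bears the amide nitrogen, and the other bears a hydrogen. The ester group sits on the next ring carbon beyond that hydrogen-bearing neighbour, and the hydroxyl group sits on the other neighbour of the nitrogen-bearing carbon. The amide nitrogen also carries the allyl group, in which a methylene group joins the nitrogen to C6. C6 is double-bonded to C4, a methylene end with no substituent. This is a six-membered ring closure by an aryl radical onto an allyl group.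

As drawn, C4-C1 forms and the new ring holds C1, C4, C6, the methylene carbon, the nitrogen and the nitrogen-bearing aryl carbon. C4-C6 becomes single, and the product carries its radical on C6. How far apart are C4 and C1 in the transition state, and what has become of the double bond there?

The reactant has a C4-C6 distance of 1.32 Å at the path's reactant end. The transition state has C4-C1 of length 2.35 Å at the saddle point and C4-C6 at 1.34 Å at the saddle. The product has C4-C1 at 1.51 Å at the path's product end and C4-C6 at 1.49 Å at the end of the path.

How high is the barrier, and where does the step end? For the energies, counting starts at the starting minimum, with gas-phase electronic energy. The origin of both energies and geometries is the neural network potential OrbMol v2. The calculation gives the ring closure a 3.9 kcal/mol barrier. For the whole step it finds a reaction energy of -39.6 kcal/mol, between the two end minima. The barrier rests on one starting conformer. The potential was fitted to ωB97M-V with def2-TZVPD.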